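`C/[N:6]=[N+:5](\C)[N-:8]C(=O)C(F)(F)F.COC(=O)[CH:4]=[CH2:7]>>COC(=O)[C@@H:4]1[N:6](C)[N:5](C)[N:8](C(=O)C(F)(F)F)[CH2:7]1`

`C/[N:6]=[N+:5](\C)[N-:8]C(=O)C(F)(F)F.C[CH:4]=[CH2:7]>>C[N:6]1[N:5](C)[N:8](C(=O)C(F)(F)F)[CH2:7][C@H:4]1C`

The two reactions drawn here belong to one class: read from left to right, each is a 1,3-dipolar cycloaddition of an azimine to an alkene.

The methoxycarbonyl member and the methyl member share one dipole, an azimine built on a chain of three nitrogens, N6, N5 and N8. N5 is the middle atom; it bears a methyl group and a formal positive charge. N6 bears a second methyl group and is joined to N5 by a double bond. N8 bears a trifluoroacetyl group and a formal negative charge, and a single bond joins it to N5. The partner in each reaction is a terminal alkene with the double bond C4-C7, in which C7 is an unsubstituted methylene end and C4 carries one hydrogen and one group. The same bond changes are drawn in both reactions. N6-C4 forms and N8-C7 forms, which ties each end of the dipole to one end of the alkene. N6-N5 drops to a single bond, and C4-C7 drops to a single bond. The drawing shows no connection between atoms severed. The one change from member to member is the group on C4: a methoxycarbonyl group in the methoxycarbonyl member, a methyl group in the methyl member. This group sits directly on a reacting atom, one that gains a bond. Each product is a neutral, saturated five-membered ring of three nitrogens and two carbons, a triazolidine.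

For either member a barrier is the height above the separated molecules; the energies at both levels rest on the geometries optimised at B3LYP-D3(BJ)/def2-SVP; at 1.0 kcal/mol or less a gap counts as too close to call; electronic energy and the gas phase apply to every barrier here. The members are compared by their endo transition states, and the exo ones are left out. For the methoxycarbonyl member the barrier at M06-2X/def2-TZVP is 5.9 kcal/mol, for the methyl member it is 15.2 kcal/mol; the methoxycarbonyl member's is the lower by 9.3 kcal/mol. At ωB97M-V/def2-TZVP the calculation gives 5.6 kcal/mol for the methoxycarbonyl member and 15.0 kcal/mol for the methyl member; between the two lies a gap of 9.4 kcal/mol, the methoxycarbonyl member being the lower. The change from M06-2X/def2-TZVP to ωB97M-V/def2-TZVP moves the methoxycarbonyl member's barrier by -0.3 kcal/mol and the methyl member's by -0.2 kcal/mol: the gap (the methyl member's barrier less the methoxycarbonyl member's) goes from +9.3 kcal/mol to +9.4 kcal/mol and so moves by 0.1 kcal/mol. Taking the counted pairs of the class together, 210 pairs of 168 reactions, a gap moves by 0.2 kcal/mol in the median where a barrier moves by 0.5 kcal/mol (sizes alone), and by 0.5 kcal/mol or less in eight pairs of ten; of the 139 pairs whose gap is called at M06-2X/def2-TZVP, the order at ωB97M-V/def2-TZVP is the same in 128, the reverse in none and too close to call in 11; this pair is one of those counted. Where a further pair of the class comes in, the estimate of the gap at ωB97M-V/def2-TZVP is the gap at M06-2X/def2-TZVP, to within 0.5 kcal/mol in eight cases of ten; a barrier by itself moves by 0.5 kcal/mol in the median, at least twice as far as a gap (0.2 kcal/mol); how true either level is lies outside these numbers. This pair's own move of the gap, 0.1 kcal/mol, lies within the 0.5 kcal/mol that covers eight cases of ten; and the order stands: the lower barrier is the methoxycarbonyl member's at M06-2X/def2-TZVP and at ωB97M-V/def2-TZVP.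

How often such an estimate holds was counted on some computed cases of the class; for further cases it may hold less often.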